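Start with what is drawn on and next to the reacting atoms in this reaction: `C[NH:5][CH:1]=O.N/[CH:3]=[CH:6]\O>>C[NH:5][C@@H:3](N)[C@@H:6](O)[CH:1]=O`. The steps classed with this one are steps that start from two molecules, taken from a public data set and computed anew; they share one pattern of bonds with it: a carbon-carbon bond forms, a carbon-nitrogen bond forms, a carbon-nitrogen bond breaks and a carbon-carbon double bond becomes a single bond. For the class it counts which bonds change and which of them share an atom, nothing else in the molecules; no member has more than 10 non-hydrogen atoms.

So what do you have in front of you? One molecule, `C[NH:5][CH:1]=O`, is a formamide with a methyl group on its nitrogen. Its carbon C1 bears one hydrogen and a doubly bonded oxygen, and its nitrogen N5 bears the methyl group and one hydrogen. The other molecule, `N/[CH:3]=[CH:6]\O`, is a two-carbon alkene with a group on each end: C3 bears an amino group and one hydrogen, and C6 bears a hydroxyl group and one hydrogen.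

Which bonds change? N5-C1 breaks, which parts the formyl carbon from its nitrogen. C1-C6 forms, joining the formyl carbon to the carbon with the hydroxyl group. N5-C3 forms, placing the methyl-bearing nitrogen on the carbon with the amino group. C6-C3 drops to a single bond.

How do you draw the reacting atoms at the saddle point? C1, N5, C3 and C6 form a ring of four atoms there.

And what is new in the product, `C[NH:5][C@@H:3](N)[C@@H:6](O)[CH:1]=O`? C3 now bears the amino group, the methylamino group and one hydrogen. C6 bears the hydroxyl group, the formyl group and one hydrogen, and both carbons are drawn as stereocentres.

In this class two molecules meet at the saddle point; its barriers here are measured from the separated molecules, at B3LYP-D3(BJ)/def2-SVP, on that level's own geometries and harmonic frequencies, each gas ideal at 1 atm, 298.15 K. Three terms lead from the electronic barrier to the free energy of activation: zero-point energy, thermal enthalpy, and minus the temperature times the entropy, each as a change. This step's barrier is 40.8 kcal/mol in electronic energy and 55.2 kcal/mol in free energy: a correction of +14.4 kcal/mol. At the saddle point the two partners travel and tumble as one body; the free motion that is lost shows in the entropy term, +14.3 kcal/mol by itself. 210 of this class's steps give a median correction of +14.1 kcal/mol; their middle four fifths span +12.6 kcal/mol to +15.5 kcal/mol; the step told here lies inside that range. For a further step of the class: its electronic barrier plus 14.1 kcal/mol, margin 1.5 kcal/mol: enough in at least four of five counted steps. Checked on this step itself: 54.9 kcal/mol from the rule, 55.2 kcal/mol from the calculation, a distance of 0.3 kcal/mol, inside the margin.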